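In the reactant `C=[C:7](/[C:6](O)=[CH:3]\C)[NH:1]C`, N1 carries a methyl group and a hydrogen atom and is bonded to C7, which also bears a terminal methylene group. C7 is joined to C6, the carbon with the hydroxyl group, and C6 is drawn with a double bond to C3, which holds a methyl group and a hydrogen atom. The atoms N1, C7, C6 and C3 make a chain of four, so a bond between the two ends closes a ring of four atoms. That is what the product `C=[C:7]1[C-:6](O)[C@H:3](C)[N@H+:1]1C` shows: N1-C3 forms, and C6-C3 drops to a single bond. As drawn, N1 then bears a formal positive charge and C6 a formal negative one, while the methylene group on C7 stays outside the ring.

From the structures alone, the forecaster expected a costly step. The forecaster reasoned that C3 would offer the lone pair of N1 a poor target, since it pictured the carbon next to a hydroxyl-bearing carbon as already rich in electrons. It reasoned that the electrons pushed onto C6 would be destabilised by the hydroxyl group there, and it thought that only the neighbouring methylene unit could give some relief. The lone pair of N1 was thought to be shared with that same methylene unit, a sharing that would have to be given up. The small ring should add its own cost, and the separated charges would find no surroundings to steady them. The forecaster inferred that the product would lie high, so the transition state should look like the product. It expected bond making and charge separation to develop as a single event.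

For what comes next, what follows is electronic energy at B3LYP-D3(BJ)/def2-SVP in the gas phase wherever nothing else is named, with each barrier counted from the minimum at the reactant end of the path; the bond orders are of Wiberg's kind, in the IAO basis. The thing to look at near the reactant end is the distance between the two chain ends: 6% into the stretch of the path in which the bonds change, the electronic energy at B3LYP-D3(BJ)/def2-SVP in the gas phase stands at 38.9 kcal/mol above the minimum at the reactant end of the path; N1-C3 is 2.33 Å long (bond order 0.07). How far along does the top of the path lie? By the calculation, the transition state comes at 75% of the stretch of the path in which the bonds change. On the position: the blind forecast that the transition state would be late holds: judged by how far the bond changes have come, the transition state is late. The height there is, by the calculation, a barrier of 71.5 kcal/mol in electronic energy above the minimum at the reactant end of the path at B3LYP-D3(BJ)/def2-SVP in the gas phase. On the same geometries the calculation gives a barrier of 71.4 kcal/mol in electronic energy above the minimum at the reactant end of the path at ωB97M-V/def2-TZVP//B3LYP-D3(BJ)/def2-SVP in the gas phase. On the height: the blind forecast of 48.0 kcal/mol for the barrier in electronic energy above the minimum at the reactant end of the path at B3LYP-D3(BJ)/def2-SVP in the gas phase came out 23.5 kcal/mol too low. Beyond the top, the ring bond and the energy near the product end remain to be looked at: 97% into the stretch of the path in which the bonds change, the electronic energy at B3LYP-D3(BJ)/def2-SVP in the gas phase stands at 67.5 kcal/mol above the minimum at the reactant end of the path; N1-C3 is 1.64 Å long (bond order 0.83). On the course of the path as a whole: the blind forecast that the path would run in one stage holds: the path runs in one stage.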